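The groups on the reacting atoms can be read straight off the drawing: `C1CO[B:3]([CH2:8][CH:2]=[CH2:9])O1.C1CC1[CH:1]=[O:5]>>C1CO[B:3]([O:5][C@@H:1](C2CC2)[CH2:9][CH:2]=[CH2:8])O1`. As drawn, from left to right, this step is an allylboration of an aldehyde. Boron B3 sits in a five-membered ring, held by two oxygen atoms that a two-carbon bridge links, and its third bond goes to the methylene carbon C8. C8 is joined to C2, which carries one hydrogen and is double-bonded to the terminal methylene carbon C9. In the other molecule the carbonyl carbon C1 carries one hydrogen and a cyclopropyl ring, and is double-bonded to O5. C9-C1 forms, B3-O5 forms and C8-B3 breaks. C2-C8 rises to a double bond. C9-C2 drops to a single bond, and O5-C1 drops to a single bond. At the saddle point the reacting atoms B3, O5, C1, C9, C2 and C8 form a ring of six atoms, in a boat shape. In the product B3 bears O5, C1 is a stereocentre with O5, hydrogen, the cyclopropyl ring and C9, and C8 is the terminal methylene carbon. In this class two molecules meet at the saddle point; level, geometries and harmonic frequencies: B3LYP-D3(BJ)/def2-SVP, gas phase; both barriers count from the separated molecules. To the electronic barrier is added the change in zero-point energy, the energy that a molecule's vibrations keep even at absolute zero. This step's barrier: 8.9 kcal/mol in electronic energy, 10.6 kcal/mol with zero-point energy; the correction is +1.7 kcal/mol. Over 56 counted steps of the class: a median correction of +1.9 kcal/mol, +1.4 kcal/mol to +2.4 kcal/mol for four in five; this step's correction lies inside that range. On a further step of the class add 1.9 kcal/mol to the electronic barrier and keep a margin of 0.5 kcal/mol: that held in at least four of five counted steps. Tried on this step: 8.9 kcal/mol and 1.9 kcal/mol add up to 10.8 kcal/mol; the calculation gives 10.6 kcal/mol: 0.2 kcal/mol off, inside the margin.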